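A: Take the bonds that have to be made and broken in `COC(=O)C[C:9]#[N+:7][N-:5]/[C:8](C)=[N:6]/C1CC1>>COC(=O)C[c:9]1[n:7][n:5][c:8](C)[n:6]1C1CC1`. C9-N6 forms, and no bond breaks as drawn. As drawn, from left to right, this step is a ring closure of an N-imidoyl nitrile imine to a 4H-1,2,4-triazole.

B: What happens to the other bonds among those atoms?

A: On the left, C9-N7 is drawn triple, N5-C8 single and C8-N6 double. On the right, all three belong to the new ring. That ring has five members. The left side carries a formal plus on N7 and a formal minus on N5, and the right side carries no formal charge.

B: Which groups sit on the atoms that react?

A: C9 bears a methylene joined to the methyl ester group, C8 bears a methyl group, and N6 bears a cyclopropyl ring.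

B: Then the questions are plain. How far apart are C9 and N6 at the transition state? How far has each bond come there? Does charge move between the two ends of the new bond? And how high is the climb?

A: Start with the distance. The optimised structure has a C9-N6 distance of 2.45 Å at the transition state. The path ends at a C9-N6 distance of 1.38 Å at the product end of the path.

B: And in terms of bonding?

A: Bond orders are Wiberg bond orders in the IAO basis and charges are IAO charges, at B3LYP-D3(BJ)/def2-SVP. C9-N6 has made 12% of its change in bond order at the transition state, and the transition state has C9-N6 with a bond order of 0.20.

B: What do the bonds of the ring show at that point?

A: The transition state holds N5-C8 with a bond order of 1.13, C8-N6 with a bond order of 1.71 and C9-N7 with a bond order of 2.14.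

B: What about the two ends of the new bond? Does either one change its charge on the way up?

A: The calculation has C9 with a charge of 0.01 e at the reactant end of the path and C9 with a charge of 0.07 e at the transition state. For the other end it has N6 with a charge of -0.35 e at the reactant end of the path and N6 with a charge of -0.32 e at the transition state.

B: Where does all this place the transition state on the path?

A: The transition state is early, and along the path the bonds change in one stage.

B: Now the energy. How high is the climb?

A: Here the level is ωB97M-V/def2-TZVP//B3LYP-D3(BJ)/def2-SVP in the gas phase, energies are told in electronic energy and a barrier is measured from the minimum at the reactant end of the path, save where something else is named. Level after level on the same structures (the saddle point and the minima on both sides, from B3LYP-D3(BJ)/def2-SVP), the barrier in electronic energy above the minimum at the reactant end of the path in the gas phase reads 3.9 kcal/mol at B3LYP-D3(BJ)/def2-SVP, 3.6 kcal/mol at B3LYP-D3(BJ)/def2-TZVP, 3.9 kcal/mol at PBE0-D3(BJ)/def2-SVP, 3.5 kcal/mol at PBE0-D3(BJ)/def2-TZVP and 2.6 kcal/mol at ωB97M-V/def2-TZVP.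

B: What happens with a continuum model around the molecule?

A: The barrier, counted from the reactant at its lowest located minimum, moves by 0.3 kcal/mol on the way from the gas phase into the SMD (solvation model based on density) continuum model of toluene, at B3LYP-D3(BJ)/def2-SVP, in electronic energy: the two values count as about the same.

B: And where does the step end?

A: The ring closure comes with a reaction energy of -66.7 kcal/mol at ωB97M-V/def2-TZVP//B3LYP-D3(BJ)/def2-SVP in the gas phase, in electronic energy, between the minima at the two ends of the path.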